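The difluoromethyl member: `C[C:1]1=[CH:9][C@H:5](C(F)F)[O:7]1>>C[C:1](/[CH:9]=[CH:5]/C(F)F)=[O:7]`. The 4-pyridyl member: `C[C:1]1=[CH:9][C@@H:5](c2ccncc2)[O:7]1>>C[C:1](/[CH:9]=[CH:5]/c1ccncc1)=[O:7]`. One class holds both reactions shown: taken from left to right as drawn, either one is a four-electron ring opening of a 2H-oxete.

Same in both: the left-hand side is a four-membered ring of one oxygen and three carbons, with a methyl group on one ring carbon and one ring double bond. Atom by atom, O7 links C1 and C5, C1 carries the methyl group and is double-bonded to C9, and C9 is singly bonded to C5, which carries one hydrogen and the varied group. The right-hand side is an open chain, the four-membered ring gone: O7 is a carbonyl oxygen on C1, and C9 and C5 are the two ends of a carbon-carbon double bond. O7-C5 breaks. O7-C1 rises to a double bond, C9-C5 rises to a double bond, and C1-C9 drops to a single bond.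

The one group changed is the one on C5: difluoromethyl in the difluoromethyl member, 4-pyridyl in the 4-pyridyl member. On the left-hand side it stands directly on C5, the ring carbon bonded to O7; on the right-hand side it stands directly on C5 as well, at the end of the double bond to C9. The two fluorines sit on the carbon attached to C5. The pyridine nitrogen sits opposite the ring carbon attached to C5, further off from the bonds that change.

Either member's reaction energy is a difference between the reactant and the product, each at its lowest located minimum: right-hand side less left-hand side; structures are not part of the comparison: reactants and products are those optimised at B3LYP-D3(BJ)/def2-SVP for both levels; reaction energies are ranked with their signs, the more negative being the lower, and not ranked at 1.0 kcal/mol or less apart; only the level changes; the reaction energies stay electronic and in the gas phase.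

Taken at M06-2X/def2-TZVP, the reaction energy is -21.5 kcal/mol in the difluoromethyl member's case and -26.2 kcal/mol in the 4-pyridyl member's; the 4-pyridyl member's reaction energy is the lower of the two, by 4.7 kcal/mol.

At ωB97M-V/def2-TZVP the difluoromethyl member shows a reaction energy of -21.9 kcal/mol, the 4-pyridyl member one of -25.9 kcal/mol: a difference of 4.0 kcal/mol, and the 4-pyridyl member lies lower.

On paper, the 4-pyridyl member's reaction forwards and the difluoromethyl member's backwards add up to an exchange, whose energy is the 4-pyridyl member's reaction energy less the difluoromethyl member's.

As the level changes, the difluoromethyl member's reaction energy shifts by -0.4 kcal/mol, the 4-pyridyl member's by +0.3 kcal/mol: the difference goes from -4.7 kcal/mol to -4.0 kcal/mol, a change of 0.7 kcal/mol.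

For 368 pairs from 264 reactions of the class, this change of level shifts a reaction energy by 0.3 kcal/mol and the difference within a pair by 0.4 kcal/mol, median sizes; in eight pairs out of ten the difference changes by at most 0.8 kcal/mol; 296 pairs can be ranked at M06-2X/def2-TZVP, and at ωB97M-V/def2-TZVP the ranking is unchanged in 280, reversed in none and lost, as too close, in 16; that count includes this pair.

If a further pair from the class is to be judged, carry the difference at M06-2X/def2-TZVP over unchanged; eight times out of ten the difference at ωB97M-V/def2-TZVP lies within 0.8 kcal/mol of that; the ranking is kept in 280 of 296 ranked pairs; here the difference is no steadier than a single reaction energy, whose median shift is 0.3 kcal/mol against 0.4 kcal/mol; whether either level is right in itself, these counts do not say.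

Held against that rule, this pair's difference changes by 0.7 kcal/mol, within the rule's 0.8 kcal/mol; the 4-pyridyl member stays the lower member, at M06-2X/def2-TZVP and at ωB97M-V/def2-TZVP.

How often such an estimate holds was counted on some computed cases of the class; for further cases it may hold less often.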